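On seeing `C[N:3](N)[C@@H:1](C)[C@H:4](C)[NH2:8]>>C[N:3](N)[C@H:4](C)[C@@H:1](C)[NH2:8]` the forecaster thought at once that the two nitrogens would trade places across the carbon-carbon bond. C1 carries N3, the nitrogen with a methyl group and an amino group, and C4 carries N8, a plain amino nitrogen. Each of the two carbons also has a methyl group and a hydrogen. C1-N3 and C4-N8 break. C1-N8 and C4-N3 form.

The forecaster reasoned that all of this would happen in one motion. It expected the carbon-carbon bond to stay intact and to serve as the axis for the slide. The forecaster judged that reactant and product should lie very close in energy, so nothing would pull the transition state toward either end.

Then came the cost. The forecaster reasoned that both nitrogens would have to bridge the carbon-carbon bond at once, each partly bonded to both carbons. It thought that such an arrangement would be orbitally unfavorable. The forecaster argued that nitrogen lone pairs would help somewhat, and that N3 would be a reasonably good bridging partner. It expected the methyl groups on the carbons to give a little more help. The forecaster concluded that two carbon-nitrogen bonds would be breaking at once with only partial compensation, and it made its estimate of the barrier from that.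

For the geometry the forecaster pictured both nitrogens roughly midway between the carbons. It expected the distances C1-N3 and C4-N3 to be nearly equal at the transition state, with the breaking one marginally longer. The forecaster concluded that the transition state would be central.

Now for the computed path, one end at a time. What do the bonds measure in the two molecules? The calculation has C1-N3 at 1.47 Å at the reactant end of the path and C4-N8 at 1.47 Å. At the opposite end stand C1-N8 at 1.47 Å at the product end of the path and C4-N3 at 1.47 Å.

And at the top of the path? The optimised saddle point carries a single imaginary frequency of 270i cm-1. What motion does that stand for? C1-N8 makes up 27% of the stretching of the four forming and breaking bonds in the imaginary mode, and C1-N3 makes up 23% of the stretching of the four forming and breaking bonds in the imaginary mode.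

Take N3 and the carbon it leaves. This structure has C1-N3 at 2.52 Å at the transition state. The forecast of 2.08 Å for C1-N3 came out 0.44 Å too short. The bond that N3 has yet to make comes next, with C4-N3 at 2.52 Å. The forecast of 2.05 Å for C4-N3 came out 0.47 Å too short. Turning to N8, the same structure has C1-N8 at 1.58 Å and C4-N8 at 1.58 Å. Set side by side across the two nitrogens, C1-N3 at the transition state, 2.52 Å, is longer than C4-N8, 1.58 Å.

Distances are only one way of looking at a saddle point, and the electrons are the other. For those, by bond order is meant the Wiberg bond order in the IAO basis, by charge the IAO charge, at B3LYP-D3(BJ)/def2-SVP. Around N8 the calculation shows C1-N8 with a bond order of 0.76 at the transition state and C4-N8 with a bond order of 0.76. Around N3 it shows C4-N3 with a bond order of 0.07 and C1-N3 with a bond order of 0.07.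

How far has each bond travelled? C1-N3 has covered 93% of the way to its product bond order, and C4-N3 has covered 7% of the way to its product bond order. On the N8 side, C1-N8 has covered 76% of the way to its product bond order, and C4-N8 has covered 24% of the way to its product bond order. The four forming and breaking bonds have made 50% of their change in bond order on average, with a synchronicity of 0.54 at the transition state. The blind forecast that the transition state would be central holds: this is a central transition state. Along the path the bonds change in one stage.

What about the charge on the two nitrogens? The computed values for the hydrazine nitrogen are -0.16 e on N3 at the reactant end of the path and -0.60 e on N3 at the transition state. For the amino nitrogen the pair is -0.56 e on N8 at the reactant end of the path and -0.34 e on N8 at the transition state.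

That leaves the price of the whole exchange. For this question, energies are given in electronic energy at ωB97M-V/def2-TZVP//B3LYP-D3(BJ)/def2-SVP in the gas phase, unless something else is named, and a barrier is counted from the minimum at the reactant end of the path. Between the two ends the calculation has a reaction energy of 0.0 kcal/mol in electronic energy between the minima at the two ends of the path at ωB97M-V/def2-TZVP//B3LYP-D3(BJ)/def2-SVP in the gas phase. For the climb to the saddle point it gives a 96.4 kcal/mol barrier in electronic energy above the minimum at the reactant end of the path at ωB97M-V/def2-TZVP//B3LYP-D3(BJ)/def2-SVP in the gas phase. The blind forecast of 75.0 kcal/mol for the barrier in electronic energy above the minimum at the reactant end of the path at ωB97M-V/def2-TZVP//B3LYP-D3(BJ)/def2-SVP in the gas phase came out 21.4 kcal/mol too low.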